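Start with the groups on the reacting atoms, and read them off the drawing: `[CH:6]#[N+:9][NH-:7].C[C:5]#[C:3]c1cccc(C(F)(F)F)c1>>C[c:5]1[nH:7][n:9][cH:6][c:3]1-c1cccc(C(F)(F)F)c1`. On the alkyne, C5 carries a methyl group, and C3 carries an aryl ring with a trifluoromethyl group in the meta position. On the other partner, C6 carries one hydrogen and N7 carries one hydrogen and the negative formal charge. N9, between them, carries the positive formal charge. What has to happen? Two bonds form, C6-C3 and N7-C5, and a ring of five atoms closes. In the product you will find the methyl group on the ring carbon bonded to N7, and the aryl ring on the ring carbon bonded to C6.

The step drawn here, read from left to right, is a 1,3-dipolar cycloaddition of a nitrile imine to an alkyne.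

How high should the barrier be? The forecaster reasoned that the small dipole would be highly reactive. It reasoned that the electron-poor aryl ring would activate the alkyne. It also expected the methyl group to cost something. The forecaster expected the first two points to outweigh the third. And the reaction energy? The forecaster expected a strongly downhill step. It reasoned that two pi systems would turn into two new sigma bonds. It expected the new ring to bring a further gain.

What convention do we use from here on? The level is ωB97M-V/def2-TZVP//B3LYP-D3(BJ)/def2-SVP in the gas phase, the energies are given in electronic energy and a barrier is counted from the complex of the two partners, unless something else is named. The saddle point comes with a barrier of 15.0 kcal/mol above the complex of the two partners, in electronic energy at ωB97M-V/def2-TZVP//B3LYP-D3(BJ)/def2-SVP in the gas phase. The blind forecast of 13.0 kcal/mol for the barrier in electronic energy above the complex of the two partners at ωB97M-V/def2-TZVP//B3LYP-D3(BJ)/def2-SVP in the gas phase proved 2.0 kcal/mol too low, which counts as a hit.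

Now go up the ladder of energy kinds, one rung at a time. The first rung shows a barrier of 15.3 kcal/mol above the complex of the two partners, in electronic energy with zero-point energy at ωB97M-V/def2-TZVP//B3LYP-D3(BJ)/def2-SVP in the gas phase. One rung on, you meet a barrier of 14.2 kcal/mol above the complex of the two partners, in enthalpy at ωB97M-V/def2-TZVP//B3LYP-D3(BJ)/def2-SVP in the gas phase.

What is the free energy of activation? It is the height of the saddle point that enters the rate of the step, with the thermal motions of the molecules counted in.

The harmonic route gives a barrier of 18.5 kcal/mol above the complex of the two partners, in free energy (harmonic, 1 atm) at ωB97M-V/def2-TZVP//B3LYP-D3(BJ)/def2-SVP in the gas phase. Treating the low modes after Grimme leads to a barrier of 17.0 kcal/mol above the complex of the two partners, in free energy (low modes after Grimme, 1 atm) at ωB97M-V/def2-TZVP//B3LYP-D3(BJ)/def2-SVP in the gas phase. Now change the standard state, and the harmonic route gives a barrier of 18.5 kcal/mol above the complex of the two partners, in free energy (harmonic, 1 M) at ωB97M-V/def2-TZVP//B3LYP-D3(BJ)/def2-SVP in the gas phase. The low-mode route then gives a barrier of 17.0 kcal/mol above the complex of the two partners, in free energy (low modes after Grimme, 1 M) at ωB97M-V/def2-TZVP//B3LYP-D3(BJ)/def2-SVP in the gas phase.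

Where does the step lead? The step has a reaction energy of -101.2 kcal/mol between the minima at the two ends of the path, in electronic energy at B3LYP-D3(BJ)/def2-SVP in the gas phase. It also has a reaction energy of -105.2 kcal/mol between the minima at the two ends of the path, in electronic energy at ωB97M-V/def2-TZVP//B3LYP-D3(BJ)/def2-SVP in the gas phase. The blind forecast of -78.0 kcal/mol for the reaction energy in electronic energy between the minima at the two ends of the path at ωB97M-V/def2-TZVP//B3LYP-D3(BJ)/def2-SVP in the gas phase proved 27.2 kcal/mol too high.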